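`CC(C)C[C@:3]1(C)[CH:8]=[CH:5][CH2:4][S:7]1(=O)=O`

Let me look at what is drawn. I see a five-membered ring with one sulfur and four carbons. The sulfur is S7, and it carries two oxygens. C3 is bonded to S7 and bears a methyl group and an isobutyl group. C4, the other carbon on S7, is a plain methylene group. C8 and C5 share the ring's double bond. C8 is joined to C3, and C5 is joined to C4.

I write the step out in full: `CC(C)C[C@:3]1(C)[CH:8]=[CH:5][CH2:4][S:7]1(=O)=O>>CC(C)C/[C:3](C)=[CH:8]\[CH:5]=[CH2:4].O=[S:7]=O`. As drawn, from left to right, this step is a cheletropic loss of sulfur dioxide from a 3-sulfolene to a diene.

Now I read the changes one by one. C3-S7 breaks. C4-S7 breaks. C3-C8 rises to a double bond. C5-C4 rises to a double bond. C8-C5 drops to a single bond. S7 leaves with both its oxygens. C3 keeps its methyl and isobutyl groups and becomes one end of the diene. C4 becomes the methylene end.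

What should this cost? The forecaster reasoned that trading two carbon-sulfur bonds for a diene and a small molecule would be uphill in electronic energy. It expected little help from opening the ring. The forecaster thought that the alkyl groups on C3 would ease the stretch of C3-S7. It argued that the barrier should sit a little below that of a bare ring.

Now I need energies. Unless something else is named, an energy here is an electronic energy at ωB97M-V/def2-TZVP on geometries from B3LYP-D3(BJ)/def2-SVP in the gas phase, and a barrier is counted from the reactant at its lowest located minimum. For the saddle point of this step, the calculation finds a 35.3 kcal/mol barrier in electronic energy above the reactant at its lowest located minimum at ωB97M-V/def2-TZVP//B3LYP-D3(BJ)/def2-SVP in the gas phase. On that climb, the blind forecast of 30.0 kcal/mol for the barrier in electronic energy above the reactant at its lowest located minimum at ωB97M-V/def2-TZVP//B3LYP-D3(BJ)/def2-SVP in the gas phase was 5.3 kcal/mol too low.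

I stay on the same geometries and swap only the level. The barrier in electronic energy above the reactant at its lowest located minimum in the gas phase, always with the saddle point and the minima on both sides as optimised at B3LYP-D3(BJ)/def2-SVP, comes to 23.9 kcal/mol at B3LYP-D3(BJ)/def2-SVP, 25.6 kcal/mol at B3LYP-D3(BJ)/def2-TZVP, 30.7 kcal/mol at ωB97X-D/6-311+G(d,p) and 35.3 kcal/mol at ωB97M-V/def2-TZVP. I take each shift against the level of the geometries. In electronic energy in the gas phase, the change from B3LYP-D3(BJ)/def2-SVP to B3LYP-D3(BJ)/def2-TZVP//B3LYP-D3(BJ)/def2-SVP raises the barrier, counted from the reactant at its lowest located minimum, by 1.7 kcal/mol. Next, in electronic energy in the gas phase, the change from B3LYP-D3(BJ)/def2-SVP to ωB97X-D/6-311+G(d,p)//B3LYP-D3(BJ)/def2-SVP raises the barrier, counted from the reactant at its lowest located minimum, by 6.7 kcal/mol.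

Now to where the step leads. The path ends on a reaction energy in electronic energy between the minima at the two ends of the path at ωB97M-V/def2-TZVP//B3LYP-D3(BJ)/def2-SVP in the gas phase that comes to 11.4 kcal/mol. I also have a reaction energy in electronic energy between the minima at the two ends of the path at B3LYP-D3(BJ)/def2-SVP in the gas phase that comes to -0.2 kcal/mol. The calculation adds a reaction energy in electronic energy between the separate, relaxed molecules of the two sides at ωB97M-V/def2-TZVP//B3LYP-D3(BJ)/def2-SVP in the gas phase that comes to 15.8 kcal/mol. The blind forecast of 17.0 kcal/mol for the reaction energy in electronic energy between the separate, relaxed molecules of the two sides at ωB97M-V/def2-TZVP//B3LYP-D3(BJ)/def2-SVP in the gas phase was 1.2 kcal/mol too high, which counts as a hit.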